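What happens in this step, `C[C:4](=O)[C@:1]1(C)[CH:8]=[CH:5][C:6](C(F)(F)F)=[CH:9]1>>C[C:4](=O)[C@H:8]1[C:1](C)=[CH:9][C:6](C(F)(F)F)=[CH:5]1`, and how high is its barrier?

Let us begin with what the drawing shows. The ring has five carbon atoms. C1 is its one saturated carbon, and it carries a methyl group and an acetyl group, whose carbonyl carbon is C4. Next to C1 stand C8 and C9, each bearing a hydrogen. C8 is double-bonded to C5, C9 is double-bonded to C6, and C6 carries the trifluoromethyl group. In the product C8 is the saturated ring carbon, holding the acetyl group and a hydrogen, while C1 keeps its methyl group and sits in a double bond to C9.

Reading across the arrow, C4-C1 breaks and C4-C8 forms. C8-C5 drops to a single bond, and C6-C9 drops to a single bond. C1-C9 rises to a double bond, and C5-C6 rises to a double bond.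

As drawn, from left to right, this step is a [1,5]-sigmatropic shift of an acyl group around a cyclopentadiene ring.

From the structures one would expect a single passage through one transition state. The forecaster pictured C4 as a bridge roughly midway between C1 and C8. The forecaster reasoned that the two bond changes would proceed in concert. The forecaster expected a central transition state because reactant and product should be of comparable stability. The forecaster argued that the empty pi orbital of the carbonyl group should make this migration easier than that of a plain alkyl group. It reasoned that the trifluoromethyl group should make the ring a poorer donor and raise the barrier a little. From these two thoughts the forecaster guessed a figure for the barrier.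

Now to the path. What follows is electronic energy at B3LYP-D3(BJ)/def2-SVP in the gas phase wherever nothing else is named, with each barrier counted from the minimum at the reactant end of the path. By bond order is meant the Wiberg bond order in the IAO basis.

Look at C4 and its two ring neighbours, C1 and C8: 1% into the stretch of the path in which the bonds change, the electronic energy at B3LYP-D3(BJ)/def2-SVP in the gas phase stands at 3.9 kcal/mol above the minimum at the reactant end of the path; C4-C8 is 2.30 Å long (bond order 0.07), C4-C1 is 1.60 Å long (0.84).

Where does the transition state lie? The transition state comes at 51% of the stretch of the path in which the bonds change. The blind forecast that the transition state would be central holds: judged by how far the bond changes have come, the transition state is central.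

In the calculation the climb comes out as a barrier of 17.4 kcal/mol in electronic energy above the minimum at the reactant end of the path at B3LYP-D3(BJ)/def2-SVP in the gas phase. Beside it stands a barrier of 21.0 kcal/mol in electronic energy above the minimum at the reactant end of the path at ωB97M-V/def2-TZVP//B3LYP-D3(BJ)/def2-SVP in the gas phase. On the height of the climb, the blind forecast of 26.0 kcal/mol for the barrier in electronic energy above the minimum at the reactant end of the path at B3LYP-D3(BJ)/def2-SVP in the gas phase lies 8.6 kcal/mol over the calculated value.

And do C4-C1 and C4-C8 change together or one after the other? C4-C1 is half changed at 48% of the stretch of the path in which the bonds change, and C4-C8 is half changed at 55% of that stretch. The blind forecast that the two bonds would change together along the path has the numbers leaning against it: they put the breaking of C4-C1 ahead, though not by enough on every measure for a firm call.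

How many stages does the path run in? The forecast that the path would run in one stage holds: along the path the bonds change in one stage.

Now look again at C4-C8 and C4-C1: 99% into the stretch of the path in which the bonds change, the electronic energy at B3LYP-D3(BJ)/def2-SVP in the gas phase stands at 1.7 kcal/mol above the minimum at the reactant end of the path; C4-C8 is 1.58 Å long (bond order 0.87), C4-C1 is 2.31 Å long (0.06).

The point at 99% of that stretch is not the path's end: its energy stands 4.7 kcal/mol above the minimum at the product end of the path.

The calculation gives a reaction energy of -3.0 kcal/mol in electronic energy between the minima at the two ends of the path at B3LYP-D3(BJ)/def2-SVP in the gas phase.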